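The forecaster could see the structures, the bonds that change, the level, the medium and what was asked. It could see no number of the calculation.

The reaction as drawn is `C/[N+:6]([CH2-:3])=[CH:9]\C.C[C:4]#[C:2]c1cccnc1>>C[N:6]1[CH2:3][C:4](C)=[C:2](c2cccnc2)[C@H:9]1C`. As drawn, from left to right, this step is a 1,3-dipolar cycloaddition of an azomethine ylide to an alkyne. Partner A is `[CH2-:3]/[N+:6](C)=[CH:9]/C`, which bears C3, N6 and C9, and partner B is `C[C:4]#[C:2]c1cccnc1`, which bears C2 and C4.

What can be read off the drawing? In partner A, N6 stands between C3, a methylene end, and C9, which bears a methyl group. N6 carries a further methyl group. In partner B, a triple bond joins C4, which bears a methyl group, to C2, which bears the pyridine ring. The new bonds are C9-C2 and C3-C4. In the product, the ring of five atoms holds N6, C3, C4, C2 and C9.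

What should the barrier be? The forecaster reasoned that partner A would be a high-energy, very electron-rich dipole. It reasoned that the pyridine ring would make the triple bond a reasonable acceptor. The forecaster concluded that so reactive a pair would face a low barrier.

What should the two new bonds look like? The forecaster expected the largest orbital coefficients on C3 and C4, and it reasoned that these two atoms would come closer. The C9-C2 pair should have smaller coefficients and should stay noticeably farther apart. The methyl group on C9 and the pyridine ring on C2 were expected to stand in the way of that pair.

And the look of the transition state? With a low barrier and a strongly exothermic ring closure, both forming bonds should stay long, and the forecaster concluded that the transition state would be early.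

Now the climb itself. For the energies, the level is B3LYP-D3(BJ)/def2-TZVP//B3LYP-D3(BJ)/def2-SVP in the gas phase, the energies are given in electronic energy and a barrier is counted from the separated molecules, unless something else is named. The calculation gives a 2.2 kcal/mol barrier in electronic energy above the complex of the two partners at B3LYP-D3(BJ)/def2-TZVP//B3LYP-D3(BJ)/def2-SVP in the gas phase. Next comes a -3.6 kcal/mol barrier in electronic energy above the separated molecules at B3LYP-D3(BJ)/def2-TZVP//B3LYP-D3(BJ)/def2-SVP in the gas phase. The blind forecast of 7.0 kcal/mol for the barrier in electronic energy above the separated molecules at B3LYP-D3(BJ)/def2-TZVP//B3LYP-D3(BJ)/def2-SVP in the gas phase lies 10.6 kcal/mol over the calculated value. The minus sign means that the saddle point lies below the separated molecules, which first bind to a complex 5.8 kcal/mol below them. For the whole step the computed figure is a reaction energy that comes to -79.5 kcal/mol in electronic energy between the separate, relaxed molecules of the two sides at B3LYP-D3(BJ)/def2-TZVP//B3LYP-D3(BJ)/def2-SVP in the gas phase.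

How does the path run from the partners to the ring? The path has a single stage, and its saddle point has a single imaginary frequency of 194i cm-1.

How far apart are the reacting carbons at that point? The optimised structure has C3-C4 measuring 2.46 Å at the transition state. The forecast of 2.25 Å for C3-C4 is 0.21 Å shorter than the calculated value. The other new bond appears with C9-C2 measuring 2.73 Å. The forecast of 2.55 Å for C9-C2 is 0.18 Å shorter than the calculated value. In the finished ring the two stand at C3-C4 measuring 1.52 Å at the product end of the path and C9-C2 measuring 1.54 Å.

What does reaching the saddle point ask of each partner? The electronic distortion energy of partner A at B3LYP-D3(BJ)/def2-SVP in the gas phase, 2.8 kcal/mol, is smaller than that of partner B, 4.9 kcal/mol. Opposite these costs stands an electronic interaction energy of -14.1 kcal/mol between the two distorted partners at the transition state at B3LYP-D3(BJ)/def2-SVP in the gas phase.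

The remaining question is how far the bonds have come, and here by bond order is meant the Wiberg bond order in the IAO basis, by charge the IAO charge, at B3LYP-D3(BJ)/def2-SVP. The saddle point carries a C3-C4 bond order of 0.20 at the transition state and a C9-C2 bond order of 0.11. Around the ring, the same structure has a C2-C4 bond order of 2.54, a C9-N6 bond order of 1.39 and a C3-N6 bond order of 1.30. C3-C4 has covered 18% of the way to its product bond order, and C9-C2 has covered 10% of the way to its product bond order. On average the two forming bonds stand at 14% of their change in bond order. The blind forecast that the transition state would be early holds: the transition state is early. With the geometries unchanged, a better level, ωB97M-V/def2-TZVP, gives this step a reaction energy of -90.2 kcal/mol.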